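Question: for the reaction `CC[C:6]#[N+:5][N-:9]C.Clc1cccc([C:8]#[N:7])c1>>CC[c:6]1[n:5][n:9](C)[c:8](-c2cccc(Cl)c2)[n:7]1`, follow the path from the two reactants to the product and state where the transition state lies and how high the barrier is.

Two bonds have to be made, C6-N7 and N9-C8, and as drawn none has to be broken. C6-N5 and N7-C8 are triple bonds in the reactants, and both stand in the ring of the product. In `CC[C:6]#[N+:5][N-:9]C` the ethyl group sits on C6, N5 is the middle atom of a three-atom chain with a formal positive charge, and N9, at the other end, bears the methyl group and a formal negative charge. In `Clc1cccc([C:8]#[N:7])c1` the cyano group joins C8 to the chlorinated benzene ring and ends in N7. Each end of the chain has to bind one atom of the cyano group: C6 binds N7, and N9 binds C8. The product `CC[c:6]1[n:7][c:8](-c2cccc(Cl)c2)[n:9](C)[n:5]1` has a five-membered ring and no formal charges. Going round that ring one meets C6, N5, N9, C8 and N7, and N7 is joined back to C6. The ethyl group stays on C6, the methyl group on N9 and the chlorinated benzene ring on C8.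

As drawn, from left to right, this step is a 1,3-dipolar cycloaddition of a nitrile imine to a cyano group.

What follows is electronic energy at B3LYP-D3(BJ)/def2-SVP in the gas phase, with each barrier counted from the complex of the two partners, wherever nothing else is named. The bond orders are of Wiberg's kind, in the IAO basis.

The atoms to look at are C6 with N7 and N9 with C8: the point at 3% of the stretch of the path in which the bonds change has an electronic energy at B3LYP-D3(BJ)/def2-SVP in the gas phase of 8.2 kcal/mol above the complex of the two partners, with 2.52 Å for C6-N7 (bond order 0.06), 2.54 Å for N9-C8 (0.08).

Where does the transition state lie? The transition state lies at 29% of the stretch of the path in which the bonds change. How high is the barrier there? The calculation gives an 11.1 kcal/mol barrier at B3LYP-D3(BJ)/def2-SVP in the gas phase, in electronic energy, above the complex of the two partners. Right beside it stands an 11.0 kcal/mol barrier at ωB97M-V/def2-TZVP//B3LYP-D3(BJ)/def2-SVP in the gas phase, in electronic energy, above the complex of the two partners. How far have the two forming bonds changed at that transition state? The two forming bonds have made 17% of their change in bond order at the transition state, on average: by that measure (under 40% early, over 60% late) it is early; where it lies on the way, in per cent of the stretch, is another measure. The path has a single stage.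

Back at C6-N7 and N9-C8, the point at 98% of the stretch of the path in which the bonds change has an electronic energy at B3LYP-D3(BJ)/def2-SVP in the gas phase of 59.1 kcal/mol below the complex of the two partners, with 1.40 Å for C6-N7 (bond order 1.25), 1.46 Å for N9-C8 (1.17).

The path goes on beyond the point at 98% of that stretch: the energy there is still 16.8 kcal/mol above the minimum at the product end of the path. The step comes out with a -75.9 kcal/mol reaction energy at B3LYP-D3(BJ)/def2-SVP in the gas phase, in electronic energy, between the minima at the two ends of the path.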